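The forecaster could see the two structures and the bonds that change, and it knew the level and medium of the calculation; it could see no number from that calculation. Read from left to right, the reaction is `N#CC[C:2](CC#N)=[S+:9][O-:7].CC[C:3]#[C:8]C>>CC[C:3]1=[C:8](C)[C:2](CC#N)(CC#N)[S:9][O:7]1`. As drawn, from left to right, this step is a 1,3-dipolar cycloaddition of a sulfine (a thiocarbonyl oxide) to an alkyne. Partner A is `N#CC[C:2](CC#N)=[S+:9][O-:7]`, which bears C2, O7 and S9, and partner B is `C[C:8]#[C:3]CC`, which bears C3 and C8.

Look at what is on the page. C2 carries two cyanomethyl groups and a double bond to S9, and S9 carries O7. The triple bond runs between C3, which bears an ethyl group, and C8, which bears a methyl group. Two bonds form, C2-C8 and O7-C3. C2-S9 drops to a single bond, and the triple bond between C3 and C8 becomes a double bond. The product holds a five-membered ring with sulfur and oxygen side by side.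

The forecaster reasoned that the two cyanomethyl groups would pull electron density from the dipole and make C2 the electrophilic end. It expected the alkyl groups on the alkyne to make that molecule the nucleophilic partner. It thought an internal alkyne would be a sluggish partner. The forecaster reasoned that a sulfine should be a reactive dipole because its carbon-sulfur double bond would give way easily. From those two pulls it inferred a figure for the barrier. The forecaster expected C2 to engage the alkyne first. It thought O7 would be a poorer partner for a carbon of the triple bond and would trail. The forecaster guessed a shorter distance for C2-C8 than for O7-C3 at the saddle point. The forecaster weighed an energy-releasing ring closure against a strong alkyne pi bond and concluded that the transition state should be central.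

Now to the path itself. Along the path the bonds change in one stage, with a single imaginary frequency of 384i cm-1 at the saddle point. C2-C8 makes up 61% of the stretching of the two forming bonds in the imaginary mode, and O7-C3 makes up 39% of the stretching of the two forming bonds in the imaginary mode.

On to the geometry of that point, where the calculation has a C2-C8 distance of 2.24 Å at the transition state. The forecast of 2.15 Å for C2-C8 was 0.09 Å too short, which counts as a hit. The other new bond comes in with an O7-C3 distance of 2.23 Å. The forecast of 2.40 Å for O7-C3 was 0.17 Å too long. For comparison, the finished ring has a C2-C8 distance of 1.52 Å at the product end of the path and an O7-C3 distance of 1.37 Å.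

The charges are IAO charges and the bond orders are of Wiberg's kind, in the IAO basis, at B3LYP-D3(BJ)/def2-SVP. How far have the bonds come at the saddle point? The new bonds appear as C2-C8 with a bond order of 0.34 at the transition state and O7-C3 with a bond order of 0.26. Among the bonds already present in the partners there are C2-S9 with a bond order of 1.29, C8-C3 with a bond order of 2.39 and S9-O7 with a bond order of 1.16. C2-C8 stands at 34% of its change in bond order, and O7-C3 stands at 25% of its change in bond order. The two forming bonds have made 30% of their change in bond order on average. The blind forecast that the transition state would be central does not hold: this is an early transition state.

A chemist also wants to know where the electrons go. Between the two molecules, partner B has given up 0.12 e of charge at the transition state, and partner A has taken up 0.12 e of charge at the transition state. At the carbon end of partner A, the path runs from -0.21 e on C2 at the reactant end of the path to -0.12 e on C2 at the transition state. On the alkyne side, the path runs from -0.06 e on C3 at the reactant end of the path to 0.05 e on C3 at the transition state. Among the frontier orbitals, the gap from the HOMO of partner B to the LUMO of partner A at B3LYP-D3(BJ)/def2-SVP, 3.6 eV, is smaller than the gap from the HOMO of partner A to the LUMO of partner B at B3LYP-D3(BJ)/def2-SVP, 9.0 eV.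

That leaves the energy, the number anyone planning this reaction would ask for. What follows is electronic energy at ωB97M-V/def2-TZVP on geometries from B3LYP-D3(BJ)/def2-SVP in the gas phase wherever nothing else is named, with each barrier counted from the separated molecules. The whole change from start to finish comes to a reaction energy of -53.4 kcal/mol in electronic energy between the separate, relaxed molecules of the two sides at ωB97M-V/def2-TZVP//B3LYP-D3(BJ)/def2-SVP in the gas phase. Getting the two molecules into their saddle-point shapes has a price: the electronic distortion energy of partner B at B3LYP-D3(BJ)/def2-SVP in the gas phase, 12.8 kcal/mol, is smaller than that of partner A, 16.4 kcal/mol. Against that price stands an electronic interaction energy of -17.9 kcal/mol between the two distorted partners at the transition state at B3LYP-D3(BJ)/def2-SVP in the gas phase. A first figure for the climb is a barrier of 11.2 kcal/mol in electronic energy above the separated molecules at B3LYP-D3(BJ)/def2-SVP in the gas phase. The figure to carry away is a barrier of 21.4 kcal/mol in electronic energy above the separated molecules at ωB97M-V/def2-TZVP//B3LYP-D3(BJ)/def2-SVP in the gas phase. The blind forecast of 20.0 kcal/mol for the barrier in electronic energy above the separated molecules at ωB97M-V/def2-TZVP//B3LYP-D3(BJ)/def2-SVP in the gas phase was 1.4 kcal/mol too low, which counts as a hit.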